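The bonds to be made, and the double bonds to be given up, all lie between the labelled atoms of `C[CH:4]=[C:9]=O.C[C:2](N)=[O:1]>>C[C:2]1(N)[O:1][C:9](=O)[CH:4]1C`. A carbon-carbon bond forms, a carbon-oxygen bond forms, a carbon-carbon double bond becomes a single bond and a carbon-oxygen double bond becomes a single bond: this step and the other members of its class, steps that start from two molecules, taken from a public data set and computed anew, share this pattern of bonds. The class takes in which changing bonds share an atom and leaves out all else in a structure; in size the members go up to 10 non-hydrogen atoms. C2-C4 and O1-C9 are the new bonds. C4-C9 drops to a single bond, and C2-O1 drops to a single bond. One molecule is methylketene, in which C9 carries two double bonds, one to C4 and one to its own oxygen, and C4 carries a methyl group and a hydrogen. The other is acetamide, in which C2 carries a methyl group, an amino group and a double bond to O1. Each molecule brings a pair of neighbouring atoms to the step: C4 and C9 from methylketene, C2 and O1 from acetamide. The product is a lactone with a new four-membered ring, in which C2 now bears the methyl group, the amino group, O1 and C4, O1 links C2 to C9, and C9 is the ring's carbonyl carbon, bonded to O1 and C4. C4 now bears its methyl group, its hydrogen, C2 and C9. The geometries come from B3LYP-D3(BJ)/def2-SVP; the barriers, electronic energies in the gas phase, count from the separated molecules. At B3LYP/def2-SVP this step's barrier is 27.0 kcal/mol, at B3LYP-D3(BJ)/def2-SVP 21.7 kcal/mol: a move by -5.3 kcal/mol. Among the 193 steps of its class computed alike the median move is -5.7 kcal/mol; between -7.1 kcal/mol and -4.8 kcal/mol lie eight of ten: this step lies inside that span. Take the barrier at B3LYP/def2-SVP of a next step computed alike and add the median of its class; the barrier at B3LYP-D3(BJ)/def2-SVP should lie within 1.4 kcal/mol of that: the sum lay that near in eight of ten or more of the steps counted. This step's own barriers, 27.0 kcal/mol at B3LYP/def2-SVP and 21.7 kcal/mol at B3LYP-D3(BJ)/def2-SVP, differ by 5.3 kcal/mol; with the median added the sum reads 21.3 kcal/mol and misses by 0.4 kcal/mol: within the allowance. This step belongs to the 193 steps counted.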